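Which groups sit on the reacting atoms as drawn? The drawing to start from is `CS[CH:5]=[C:6]=O.C1[CH:9]=[CH:2]1>>CS[C@@H:5]1[C:6](=O)[C@H:9]2C[C@@H:2]12`.

The step drawn here, read from left to right, is a [2+2] cycloaddition of a ketene with an alkene to a cyclobutanone.

What does the ketene bring? In `CS[CH:5]=[C:6]=O`, a methylthio group sits on C5, and C6 is the carbon that bears the oxygen. C5 and C6 are joined by a double bond.

What does the alkene bring? The alkene `[CH:2]1=[CH:9]C1` is a ring of three carbons, and one of them is a methylene group. The other two are C9 and C2, joined by the ring's double bond.

Which bonds are new on the product side? The product is `CS[C@@H:5]1[C:6](=O)[C@H:9]2C[C@@H:2]12`. C5-C2 forms, and C6-C9 forms.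

Which double bonds are gone? C5-C6 drops to a single bond. C9-C2 drops to a single bond, and this bond is shared by both rings of the product.

What stands next to what in the new ring? The carbonyl group at C6 stands next to C5, the carbon with the methylthio group. The other neighbour of C6 is C9.

Geometries, harmonic frequencies and energies are all computed at B3LYP-D3(BJ)/def2-SVP in the gas phase; the class is one in which two molecules become one; a reaction energy here is the product side's energy less the reactant side's, taken between the separate, relaxed molecules of the two sides. This step has an electronic reaction energy of -53.4 kcal/mol; with zero-point energy it stands at -48.3 kcal/mol: a correction of +5.1 kcal/mol. Zero-point energy is what vibrations hold even at absolute zero; one molecule made from two has more vibrations than the two had together. Across all classes, over 22,029 computed steps in which two molecules become one (none larger than 28 non-hydrogen atoms), around a median of +4.5 kcal/mol, four in five of the corrections lie from +3.4 kcal/mol to +5.6 kcal/mol; for a similar step of a class not counted here: add 4.5 kcal/mol to its electronic reaction energy; margin 1.1 kcal/mol. That count is mostly of cycloadditions, though, and a whole class of any kind can lie outside its margin. Narrowed to this class (85 counted steps) the median correction is +4.1 kcal/mol and four in five fall between +3.5 kcal/mol and +5.0 kcal/mol; the step told here stands over that range. To estimate the reaction energy with zero-point energy of a further step of this class, add 4.1 kcal/mol to its electronic reaction energy and allow 0.9 kcal/mol, as far as that range reaches from the median; a margin here is on the correction alone, not on the reaction energy's own accuracy. Here the rule by the count of molecules yields -48.9 kcal/mol and the calculation -48.3 kcal/mol: a gap of 0.6 kcal/mol, inside that rule's margin of 1.1 kcal/mol. By the class's rule the estimate is -53.4 kcal/mol plus 4.1 kcal/mol, or -49.3 kcal/mol: a gap of 1.0 kcal/mol to the computed -48.3 kcal/mol, outside that rule's margin of 0.9 kcal/mol; here the coarser rule comes nearer.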